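The question is how the step `C#[C:2][CH2:7][N:5](C)[C:4](C)=O>>C[N:5]=[CH2:7].C#[C:2][C:4](C)=O` runs along its path and how high its barrier stands.

In the reactant, C4 is a carbonyl carbon that carries a methyl group and is bonded to N5. N5 carries a methyl group of its own. C7 is a methylene carbon that links N5 to C2, the inner carbon of a terminal alkyne. The products are the imine `[CH2:7]=[N:5]C` and the ynone `C#[C:2][C:4](C)=O`. Comparing the two sides, C4-C2 forms, while C7-C2 and N5-C4 break. C7-N5 rises to a double bond. The acetyl group therefore moves from N5 to C2, and the methylene carbon stays on N5. The carbonyl oxygen stays on C4, and the triple bond is drawn on both sides. Two bonds break and one forms, and the transition state holds the reacting atoms C2, C7, N5 and C4 in a ring of four atoms.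

The forecaster reasoned that so tight a ring would demand heavy electronic reorganisation. It reasoned that no good leaving group and no charge stabilisation would be available. The forecaster judged the C7-C2 bond to be strong and unpolarised. The forecaster argued that the amide bond would be costly to give up. The barrier was expected to lie above those of ordinary pericyclic steps.

On the sequence, the forecaster expected C4 to begin bonding to C2 as N5-C4 stretched. It reasoned that N5-C4 should be well broken at the saddle point, and that C7-C2 would give way only once C4-C2 was largely made. The forecaster concluded that the transition state would be late. The path was expected to run in two recognisable stages.

Now to the calculation. Barriers are counted from the minimum at the reactant end of the path; unless something else is named they are given in electronic energy, in the gas phase, at B3LYP-D3(BJ)/def2-SVP. Throughout, by bond order is meant the Wiberg bond order in the IAO basis. Positions on the path are counted along the stretch in which the bonds change, and three distances are worth following there.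

Where do these atoms stand in the calculation near the start of that stretch? At 2% of the stretch of the path in which the bonds change the electronic energy at B3LYP-D3(BJ)/def2-SVP in the gas phase is 40.7 kcal/mol above the minimum at the reactant end of the path, with C4-C2 at 2.66 Å (bond order 0.01), C7-C2 at 1.57 Å (0.95), N5-C4 at 1.40 Å (1.08).

Next comes the top of the climb, and the question of its height. The calculation gives an 86.4 kcal/mol barrier in electronic energy above the minimum at the reactant end of the path at B3LYP-D3(BJ)/def2-SVP in the gas phase. A second level of theory yields an 86.6 kcal/mol barrier in electronic energy above the minimum at the reactant end of the path at ωB97M-V/def2-TZVP//B3LYP-D3(BJ)/def2-SVP in the gas phase. Turning to the height: the blind forecast of 55.0 kcal/mol for the barrier in electronic energy above the minimum at the reactant end of the path at B3LYP-D3(BJ)/def2-SVP in the gas phase lies 31.4 kcal/mol under the calculated value.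

Where on the stretch does this saddle point sit, and what does the molecule look like there? The transition state lies at 49% of the stretch of the path in which the bonds change. The three bonds stand as follows: at 49% of the stretch of the path in which the bonds change the electronic energy at B3LYP-D3(BJ)/def2-SVP in the gas phase is 86.4 kcal/mol above the minimum at the reactant end of the path, with C4-C2 at 2.24 Å (bond order 0.32), C7-C2 at 2.49 Å (0.13), N5-C4 at 1.57 Å (0.76). N5-C4 is thus less broken at the saddle point than the forecaster expected. The blind forecast that the transition state would be late does not hold: judged by how far the bond changes have come, the transition state is central.

Do the three bonds change together, or one after the other? Take the bond that breaks at the alkyne carbon: C7-C2 is half changed at 22% of the stretch of the path in which the bonds change. For the new bond, C4-C2 is half changed at 60% of that stretch. For the amide bond, N5-C4 is half changed at 62% of that stretch. At the transition state, C4-C2 is less advanced than C7-C2. At the transition state, C7-C2 is further along than N5-C4. Along the path C4-C2 lags behind C7-C2. The blind forecast that C7-C2 would give way only once C4-C2 was largely made therefore does not hold. Concerning the amide bond, the blind forecast that N5-C4 would change before C7-C2 along the path does not hold: along the path N5-C4 lags behind C7-C2. As for the shape of the whole path, the forecast that the path would run in two stages does not hold: the path has a single stage.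

On the other side of the saddle point, the same three distances deserve one last look. At 99% of the stretch of the path in which the bonds change the electronic energy at B3LYP-D3(BJ)/def2-SVP in the gas phase is 44.8 kcal/mol above the minimum at the reactant end of the path, with C4-C2 at 1.49 Å (bond order 0.99), C7-C2 at 2.93 Å (0.00), N5-C4 at 2.19 Å (0.15). The point at 99% of that stretch is not the path's end: its energy stands 12.1 kcal/mol above the minimum at the product end of the path. The whole step has a reaction energy in electronic energy between the minima at the two ends of the path at B3LYP-D3(BJ)/def2-SVP in the gas phase that comes to 32.7 kcal/mol.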